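`CO[C:7]1=[CH:9][CH:2]=[CH:8][C@@H:6]1[SiH3:4]>>CO[C:7]1([SiH3:4])[CH:9]=[CH:2][CH:8]=[CH:6]1`

`CC(=O)c1ccc([C:7]2=[CH:9][CH:2]=[CH:8][C@@H:6]2[SiH3:4])cc1>>CC(=O)c1ccc([C:7]2([SiH3:4])[CH:9]=[CH:2][CH:8]=[CH:6]2)cc1`

The two reactions shown share their class: either one, taken from left to right as drawn, is a [1,5]-sigmatropic shift of a silyl group around a cyclopentadiene ring.

The methoxy member and the 4-acetylphenyl member share the same core: a five-membered carbon ring made up of C7, C9, C2, C8 and C6, carrying a silyl group with silicon atom Si4. On the left-hand side of each reaction, Si4 is attached to C6, a ring carbon that also bears a hydrogen, and the varied group is attached to C7. The right-hand side of each reaction has Si4 and the varied group on the same ring carbon, C7. The new bond there is Si4-C7, and Si4-C6 is lost. In the ring, C6-C8 rises to a double bond and C9-C2 rises to a double bond, while C7-C9 drops to a single bond and C2-C8 drops to a single bond.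

The one group that is changed is the group on C7. In the methoxy member it is an oxygen bearing a methyl group, with that oxygen bonded directly to C7. In the 4-acetylphenyl member it is a benzene ring bonded to C7 through one ring carbon, and the acetyl group stands on the benzene carbon opposite. On both sides of both reactions, the changed group is attached to C7, an atom whose bonds change, and on the left-hand side that places it next to C6. The acetyl group stands on no atom whose bonds change and next to none.

The four reaction energies are computed at B3LYP-D3(BJ)/def2-SVP for the gas phase; neither kind of energy has structures of its own: structures and harmonic frequencies are those of B3LYP-D3(BJ)/def2-SVP; lower means further towards the negative; at 1.0 kcal/mol or less apart, two reaction energies are too close to call; either member's reaction energy is a difference between the reactant and the product, each at its lowest located minimum: right-hand side less left-hand side; each free energy is that of ideal gases at 1 atm and 298.15 K.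

In electronic energy the methoxy member shows a reaction energy of 14.8 kcal/mol, the 4-acetylphenyl member one of 7.8 kcal/mol: the 4-acetylphenyl member is lower in reaction energy by 7.0 kcal/mol.

The reaction energies in free energy are 14.6 kcal/mol (the methoxy member) and 7.8 kcal/mol (the 4-acetylphenyl member): the 4-acetylphenyl member is lower in reaction energy by 6.8 kcal/mol.

On paper, the 4-acetylphenyl member's reaction forwards and the methoxy member's backwards add up to an exchange, whose energy is the 4-acetylphenyl member's reaction energy less the methoxy member's.

From electronic energy to free energy, -0.2 kcal/mol is the shift of the methoxy member's reaction energy and 0.0 kcal/mol that of the 4-acetylphenyl member's: the difference goes from -7.0 kcal/mol to -6.8 kcal/mol, a change of 0.2 kcal/mol.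

For 127 pairs from 106 reactions of the class, one reaction energy shifts by 0.3 kcal/mol and a pair's difference by 0.4 kcal/mol (median sizes); in eight pairs out of ten the difference changes by 0.7 kcal/mol at most; ranking is possible in electronic energy for 108 pairs: in free energy the ranking comes out the same in 98, opposite in none, too close to call in 10; this pair is part of that count.

For a pair of the class that was not counted, take the difference in free energy to be its value in electronic energy: within 0.7 kcal/mol of that value eight times out of ten; of the 108 ranked pairs the ranking survives in 98; in this class one reaction energy alone shifts no more than a difference changes: 0.3 kcal/mol against 0.4 kcal/mol in the median; what is measured is the change of the kind of energy, not the error of the harmonic treatment.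

In this pair the difference changes by 0.2 kcal/mol, within the rule's 0.7 kcal/mol; the ranking is the same both times: the 4-acetylphenyl member lies lower in electronic energy and in free energy.

How often such an estimate holds was counted on some computed cases of the class; for further cases it may hold less often.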